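The isobutyl member starts from `CO[C:2](=[CH2:1])[O:8][CH2:7][C:6]#[C:9]CC(C)C` and the benzyl member from `CO[C:2](=[CH2:1])[O:8][CH2:7][C:6]#[C:9]Cc1ccccc1`. In both, C2 bears a methoxy group and O8 and is double-bonded to the methylene end C1. O8 is bonded to C7, and C7 is bonded to the alkyne carbon C6, which is triple-bonded to C9. The one change is the group on C9: the atom joined to C9 is a methylene carbon in both members, and the two part at the next atom out, with a branched alkyl end in one and a phenyl ring in the other.

What must happen is drawn in `CO[C:2](=[CH2:1])[O:8][CH2:7][C:6]#[C:9]CC(C)C>>CO[C:2]([CH2:1][C:9](CC(C)C)=[C:6]=[CH2:7])=[O:8]` and, for the benzyl member, in `CO[C:2](=[CH2:1])[O:8][CH2:7][C:6]#[C:9]Cc1ccccc1>>CO[C:2]([CH2:1][C:9](Cc1ccccc1)=[C:6]=[CH2:7])=[O:8]`. C1-C9 forms and O8-C7 breaks, C2-O8 rises to a double bond, C7-C6 rises to a double bond, C6-C9 drops to a double bond and C1-C2 drops to a single bond. The reacting atoms form a ring of six atoms at the transition state. The varied group stands on an atom that gains a bond.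

What should the group do to the barrier? The forecaster reasoned that only an electronic difference would remain between the members. It expected C9 to carry some partial charge at the transition state. The forecaster argued that a phenyl ring one carbon removed should stabilise that charge. It thought the benzyl group would be mildly withdrawing and would assist the attack of C1 on C9. The isobutyl group was thought to offer no such help. The forecaster expected the benzyl member to have the lower barrier, and it guessed a gap damped by the intervening methylene.

Unless something else is named, barriers are counted from the minimum at the reactant end of the path and given in electronic energy, in the gas phase, at ωB97M-V/def2-TZVP//B3LYP-D3(BJ)/def2-SVP. First, the direction of the change. The blind forecast that the benzyl member would have the lower barrier holds: the barrier in electronic energy above the minimum at the reactant end of the path at ωB97M-V/def2-TZVP//B3LYP-D3(BJ)/def2-SVP in the gas phase for the isobutyl member, 23.1 kcal/mol, is higher than that for the benzyl member, 21.9 kcal/mol. The blind forecast of 1.2 kcal/mol for the gap by which the benzyl member would lie below the other, both barriers taken in electronic energy above the minimum at the reactant end of the path at ωB97M-V/def2-TZVP//B3LYP-D3(BJ)/def2-SVP in the gas phase, came out exactly right, which counts as a hit. Read from one member to the other in the calculation, the barrier in electronic energy above the minimum at the reactant end of the path at ωB97M-V/def2-TZVP//B3LYP-D3(BJ)/def2-SVP in the gas phase of the isobutyl member lies 1.2 kcal/mol above that of the benzyl member.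

What of the transition states? The bonds to ask about are C1-C9, at the carbon that holds the varied group, and then O8-C7. Bond orders are Wiberg bond orders in the IAO basis, at B3LYP-D3(BJ)/def2-SVP. Across the two saddle points, the two members are about the same in the mean share of their change in bond order that the two forming and breaking bonds have made, the share of its change in bond order that C1-C9 has made, the share of its change in bond order that O8-C7 has made and the synchronicity, all at the transition state. Along the path, the transition state is early in both members.

Where does the step end? The reaction energy in electronic energy between the minima at the two ends of the path at ωB97M-V/def2-TZVP//B3LYP-D3(BJ)/def2-SVP in the gas phase for the benzyl member, -41.1 kcal/mol, is lower than that for the isobutyl member, -39.8 kcal/mol.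

One last pair of barriers remains. The calculation also has a barrier for the isobutyl member of 18.6 kcal/mol in electronic energy above the minimum at the reactant end of the path at B3LYP-D3(BJ)/def2-SVP in the gas phase and a barrier for the benzyl member of 17.2 kcal/mol in electronic energy above the minimum at the reactant end of the path at B3LYP-D3(BJ)/def2-SVP in the gas phase.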